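`CCOC(=O)[C:5](/[CH:7]=[CH:4]/COC[CH:1]=[CH2:9])=[CH2:3]`

Which groups sit on the reacting atoms? An ethyl ester group stands on C5, and C5 also carries the terminal methylene C3. From C5 the chain runs through C7 to C4, and C4 bears a tether of a methylene, an ether oxygen and a second methylene. That tether ends at C1, the inner carbon of a vinyl group whose terminal carbon is C9. Drawn in full, the step is `CCOC(=O)[C:5](/[CH:7]=[CH:4]/COC[CH:1]=[CH2:9])=[CH2:3]>>CCOC(=O)[C:5]1=[CH:7][C@@H:4]2COC[C@H:1]2[CH2:9][CH2:3]1`.

As drawn, from left to right, this step is an intramolecular Diels-Alder reaction.

Which bonds change? Two bonds form, C4-C1 and C3-C9. C7-C5 rises to a double bond. Each of C4-C7, C5-C3 and C1-C9 drops to a single bond. The drawn product has a five-membered ring holding the ether oxygen, fused to a six-membered ring holding the ester group. The ring fusion at the transition state is trans.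

What would one expect from these structures alone? The forecaster reasoned that the ester-bearing four-carbon unit and the plain vinyl group would be a poor electronic match. It expected the trans fusion to cost something, because the short tether would have to flatten. It guessed a barrier above that of a typical activated intermolecular case. The forecaster expected C4-C1 to change before C3-C9, since the tether would hold C4 and C1 near each other. It also expected one transition state and no intermediate, so that the path would run in a single stage. The saddle should sit roughly midway between the two ends, given the poor match and the costly ring closure.

Now the path itself. What follows is electronic energy at B3LYP-D3(BJ)/def2-SVP in the gas phase, with each barrier counted from the minimum at the reactant end of the path, wherever nothing else is named. Bond orders are Wiberg bond orders in the IAO basis. Start with C4-C1 and C3-C9: the point at 3% of the stretch of the path in which the bonds change has an electronic energy at B3LYP-D3(BJ)/def2-SVP in the gas phase of 7.9 kcal/mol above the minimum at the reactant end of the path, with 2.64 Å for C4-C1 (bond order 0.06), 2.80 Å for C3-C9 (0.06).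

Where does the transition state lie? The transition state is reached at 45% of the stretch of the path in which the bonds change. The blind forecast that the transition state would be central does not hold: at the transition state the two forming bonds stand, on average, at 33% of their change in bond order; under 40% counts as early and over 60% as late, so it is early; the per cent of the stretch measures something else, the place on the way.

How high is that transition state? The calculation gives a barrier that comes to 20.3 kcal/mol in electronic energy above the minimum at the reactant end of the path at ωB97M-V/def2-TZVP//B3LYP-D3(BJ)/def2-SVP in the gas phase. Beside it stands a barrier that comes to 15.5 kcal/mol in electronic energy above the minimum at the reactant end of the path at B3LYP-D3(BJ)/def2-SVP in the gas phase. The blind forecast of 25.0 kcal/mol for the barrier in electronic energy above the minimum at the reactant end of the path at B3LYP-D3(BJ)/def2-SVP in the gas phase proved 9.5 kcal/mol too high.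

How many stages does the path have? The blind forecast that the path would run in one stage holds: the path has a single stage.

Do C4-C1 and C3-C9 change together or one after the other? C4-C1 has made half of its change by 58% of the stretch of the path in which the bonds change, and C3-C9 has made half of its change by 54% of that stretch. The blind forecast that C4-C1 would change before C3-C9 along the path has the numbers leaning against it: C4-C1 starts out shorter, but the half-change points and the later bond orders put C3-C9 ahead, though not by enough on every measure for a firm call.

Next, C4-C1 and C3-C9 once more: the point at 75% of the stretch of the path in which the bonds change has an electronic energy at B3LYP-D3(BJ)/def2-SVP in the gas phase of 1.0 kcal/mol below the minimum at the reactant end of the path, with 1.94 Å for C4-C1 (bond order 0.72), 1.91 Å for C3-C9 (0.82).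

From the point at 75% of that stretch the energy has 38.9 kcal/mol yet to fall to the minimum at the product end of the path. The step has a -39.9 kcal/mol reaction energy in electronic energy between the minima at the two ends of the path at B3LYP-D3(BJ)/def2-SVP in the gas phase.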